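Let us put the step on the board: `C[C:6]([CH3:9])=[CH:7][CH-:5][N+:3]#[C:1]c1cccnc1>>C[C:6](=[CH2:9])/[CH:7]=[CH:5]\[N:3]=[CH:1]\c1cccnc1`.

We read the left-hand drawing from the hydrogen's point of view. C1 carries a pyridine ring and is bonded to N3, and N3 bears the formal positive charge. Next to N3 stands C5, which bears the formal negative charge. C5 is joined to C7, and C7 is joined by a double bond to C6. C6 carries two methyl groups, and one of them is C9, the carbon that holds H9.

The step drawn here, read from left to right, is a [1,6] shift of hydrogen from a methyl group, cis to the dipole on the far carbon of the vinyl group, to the nitrile carbon of a C-vinyl nitrile ylide, giving a 2-azatriene.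

In the drawings, H9-C9 breaks and H9-C1 forms. Reading the two ends, C9-C6 rises to a double bond, C7-C5 rises to a double bond, C6-C7 drops to a single bond, and C1-N3 drops from a triple to a double bond. The two formal charges of the left-hand drawing are gone on the right.

One saddle point connects these two ends, and we want to quote its height. How high is it? Which kind of energy do we mean when we quote it? From which zero do we count?

To have something to write down, we fix the convention: here the level is ωB97M-V/def2-TZVP//B3LYP-D3(BJ)/def2-SVP in the gas phase, energies are told in electronic energy and a barrier is measured from the reactant at its lowest located minimum, save where something else is named.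

For this shift the calculation gives a barrier that comes to 15.2 kcal/mol above the reactant at its lowest located minimum, in electronic energy at ωB97M-V/def2-TZVP//B3LYP-D3(BJ)/def2-SVP in the gas phase.

Now we walk along the kinds of energy. The next entry on the board is a barrier that comes to 13.0 kcal/mol above the reactant at its lowest located minimum, in electronic energy with zero-point energy at ωB97M-V/def2-TZVP//B3LYP-D3(BJ)/def2-SVP in the gas phase. Beside it we write a barrier that comes to 12.1 kcal/mol above the reactant at its lowest located minimum, in enthalpy at ωB97M-V/def2-TZVP//B3LYP-D3(BJ)/def2-SVP in the gas phase.

The free energy of activation is the difference in free energy between the saddle point and the starting minimum, the quantity that enters a rate constant. For our shift we have a barrier that comes to 14.8 kcal/mol above the reactant at its lowest located minimum, in free energy (harmonic, 1 atm) at ωB97M-V/def2-TZVP//B3LYP-D3(BJ)/def2-SVP in the gas phase. The low modes are next on our list, and there we find a barrier that comes to 14.2 kcal/mol above the reactant at its lowest located minimum, in free energy (low modes after Grimme, 1 atm) at ωB97M-V/def2-TZVP//B3LYP-D3(BJ)/def2-SVP in the gas phase.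

What about the standard state? We write a barrier that comes to 14.8 kcal/mol above the reactant at its lowest located minimum, in free energy (harmonic, 1 M) at ωB97M-V/def2-TZVP//B3LYP-D3(BJ)/def2-SVP in the gas phase, and next to it a barrier that comes to 14.2 kcal/mol above the reactant at its lowest located minimum, in free energy (low modes after Grimme, 1 M) at ωB97M-V/def2-TZVP//B3LYP-D3(BJ)/def2-SVP in the gas phase.

That leaves the start of the count. Up to here, each barrier on the board starts from the reactant at its lowest located minimum. The minimum at the reactant end of the path is a starting point of its own. Counted from there, the computed value is a barrier that comes to 13.8 kcal/mol above the minimum at the reactant end of the path, in electronic energy at ωB97M-V/def2-TZVP//B3LYP-D3(BJ)/def2-SVP in the gas phase.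

Where does the step lead?

The path ends with a -23.7 kcal/mol reaction energy between the minima at the two ends of the path, in electronic energy at ωB97M-V/def2-TZVP//B3LYP-D3(BJ)/def2-SVP in the gas phase.

We also note a -18.7 kcal/mol reaction energy between the minima at the two ends of the path, in electronic energy at B3LYP-D3(BJ)/def2-SVP in the gas phase.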